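Let us begin with what stands on the board: `Fc1cc(F)cc(C[C:5]#[CH:2])c1.C[B:6](Cl)[Cl:7]>>C[B:6](Cl)/[CH:2]=[C:5](/Cc1cc(F)cc(F)c1)[Cl:7]`. On the alkyne, C2 is the terminal carbon and carries one hydrogen. Its neighbour C5 carries a methylene group, and that methylene leads to a benzene ring with two fluorines, each meta to the methylene. In the other molecule, boron B6 carries a methyl group and two chlorines, and one of those chlorines is Cl7.

Now we read the two sides against each other. C2-B6 forms, C5-Cl7 forms and B6-Cl7 breaks. As drawn, from left to right, this step is a haloboration of an alkyne, boron and the halogen adding to one side over four centres. On the right of the arrow, C2 and C5 are joined by a double bond, with boron on C2 and chlorine on C5, while the methyl group and the second chlorine remain on boron.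

Some questions stand open for us. How high is the saddle point between these two sides? How much energy does the step release? And how far do those numbers differ when we change the level of theory while keeping the structures?

The saddle point and the minima on both sides were optimised at B3LYP-D3(BJ)/def2-SVP, and each other level here is a single point on those structures. The setting, unless another is named: electronic energy, B3LYP-D3(BJ)/def2-SVP, the gas phase, with a barrier measured from the separated molecules.

We take the geometry's own level to start with. For the climb, the calculation finds a barrier of 9.6 kcal/mol above the separated molecules, in electronic energy at B3LYP-D3(BJ)/def2-SVP in the gas phase. Between the two ends of the arrow, it gives a reaction energy of -21.7 kcal/mol between the separate, relaxed molecules of the two sides, in electronic energy at B3LYP-D3(BJ)/def2-SVP in the gas phase.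

Let us write a second column on the board for B3LYP/6-31G(d), which carries a different basis set. Its single point on the saddle point yields a barrier of 17.3 kcal/mol above the separated molecules, in electronic energy at B3LYP/6-31G(d)//B3LYP-D3(BJ)/def2-SVP in the gas phase. For the two ends, the computed value is a reaction energy of -16.5 kcal/mol between the separate, relaxed molecules of the two sides, in electronic energy at B3LYP/6-31G(d)//B3LYP-D3(BJ)/def2-SVP in the gas phase. Set against B3LYP-D3(BJ)/def2-SVP, B3LYP/6-31G(d)//B3LYP-D3(BJ)/def2-SVP raises the barrier, counted from the separated molecules, by 7.7 kcal/mol; both barriers are in electronic energy in the gas phase.

The third column belongs to ωB97X-D/def2-SVP, which uses the basis set of the geometry's level under another functional. Here the saddle point comes out with a barrier of 12.4 kcal/mol above the separated molecules, in electronic energy at ωB97X-D/def2-SVP//B3LYP-D3(BJ)/def2-SVP in the gas phase. For the ends of the step, we write down a reaction energy of -20.9 kcal/mol between the separate, relaxed molecules of the two sides, in electronic energy at ωB97X-D/def2-SVP//B3LYP-D3(BJ)/def2-SVP in the gas phase. Set against B3LYP-D3(BJ)/def2-SVP, ωB97X-D/def2-SVP//B3LYP-D3(BJ)/def2-SVP raises the barrier, counted from the separated molecules, by 2.8 kcal/mol; both barriers are in electronic energy in the gas phase.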